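The forecaster's opening thought on seeing the structures concerned the carbonyl group that appears on the right of this step: `O[C@H]1[C@@H](C)[C@@H]2[C@H](C(/[CH:6]=[C:1](\C)[O:4][CH2:7][CH:2]=[CH2:9])=C(C=C2C[C@H]1C)C)/C=C(/C=C(/C=C/C(O)=O)C)C>>[C@H:6]([CH2:9][CH:2]=[CH2:7])(C1=C(C)C=C2[C@@H]([C@H]1/C=C(/C=C(/C=C/C(=O)O)C)C)[C@@H]([C@@H]([C@@H](C2)C)O)C)[C:1](=[O:4])C`. What happens here is a Claisen rearrangement of an allyl enol ether.

In the reactant, C6 and C1 share a double bond. C1 bears a methyl group and O4, and O4 is joined through C7 to C2, which is doubly bonded to C9. C6 bears the ring. On the right, C9-C6 forms and C7-O4 breaks. C1-C6 falls to a single bond and O4-C1 rises to a double bond, while C9-C2 falls to a single bond and C2-C7 becomes a double bond.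

The forecaster reasoned that this strong carbonyl should make the step clearly exothermic. It reasoned that the transition state should therefore come fairly early. The forecaster argued that the methyl group on C1 should stabilise the developing carbonyl carbon and lower the barrier. It argued that the ring diene on C6 should help further by delocalising developing electron density. The forecaster judged that this help should be partly offset. Part of the conjugation was thought to exist in the reactant. The ring substituent was expected to be twisted. C9 was expected to approach a hindered C6. The forecaster concluded that the barrier should stand somewhat under that of the unsubstituted parent. For the geometry, the forecaster reasoned that the donor and conjugating groups should favour a more dissociative transition state. The breaking C7-O4 bond was expected to stretch slightly beyond its value in the parent for that reason. The forming C9-C6 bond was expected to remain long because of the hindrance at C6 and the early character of the step.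

Both geometries and energies were computed with OrbMol v2, which is a neural network potential. Throughout, barriers count from the minimum at the start of the path, in gas-phase electronic energy, except where stated.

This step carries a 31.9 kcal/mol barrier, and the blind guess of 27.0 kcal/mol for the barrier lay 4.9 kcal/mol too low. The energy balance of the step is a reaction energy of -16.6 kcal/mol from start to end of the path. The path began from one initial conformer.

Now the bonds themselves. The bond orders are Wiberg's, from GFN2-xTB. In the enol ether part, the saddle point shows C1-C6 with a bond order of 1.40 at the saddle point and O4-C1 with a bond order of 1.38. In the allyl part, the computation shows C2-C7 with a bond order of 1.38 and C9-C2 with a bond order of 1.54.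

The breaking bond comes next, with C7-O4 with a bond order of 0.43. Two distances describe it: a C7-O4 distance of 1.43 Å at the reactant end of the path and a C7-O4 distance of 1.91 Å at the transition state. The forecast of 1.99 Å for C7-O4 lay 0.08 Å too long.

The forming bond remains, with C9-C6 with a bond order of 0.32. Its two distances are a C9-C6 distance of 1.54 Å in the path's last minimum and a C9-C6 distance of 2.26 Å at the saddle. The guess of 2.35 Å for C9-C6 lay 0.09 Å too long. The potential approximates ωB97M-V with def2-TZVPD. A shift fitted to DFT on similar steps lowered the energy of the saddle point by three tenths of a kcal/mol.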